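Bonds to make and break, by atom label, come straight off this drawing: `O=c1o[cH:2][cH:5][cH:1][cH:3]1.C[N:10](C)/[CH:8]=[CH:4]/C=O>>C[N:10](C)[C@H:8]1[C@H:2]2OC(=O)[C@H:3]([CH:1]=[CH:5]2)[C@@H:4]1C=O`. The step drawn here, read from left to right, is a Diels-Alder reaction of a 2-pyrone with an alkene. Two new bonds form, C3-C4 and C2-C8, and no atom leaves the molecule it came from. On the left stands the pyrone, a six-membered ring lactone. Its ring oxygen sits on C2, its ring carbonyl carbon is joined to C3, and the ring carbons C2, C5, C1 and C3 carry the two drawn double bonds, C2-C5 and C3-C1. The partner is an aldehyde with a dimethylamino group. N10 and its two methyl groups sit on C8, the formyl group sits on C4, and C4-C8 is the double bond. On the right stands a single bicyclic lactone. C2-C5, C3-C1 and C4-C8 each drop to a single bond, and C1-C5 rises to a double bond. A new six-membered carbon ring runs through C2, C8, C4, C3, C1 and C5, and the ester link of oxygen and carbonyl carbon bridges C2 and C3. Each of the four reacting carbons, C2, C3, C4 and C8, bears one hydrogen. The energies are electronic, in the gas phase; one set of geometries, optimised at B3LYP-D3(BJ)/def2-SVP, serves both levels; each reaction energy is taken between the separate, relaxed molecules of the two sides. The reaction energy of this step is -7.5 kcal/mol at B3LYP-D3(BJ)/def2-SVP, -1.1 kcal/mol at B3LYP-D3(BJ)/def2-TZVP; that is a shift of +6.4 kcal/mol. In this class, with 317 steps counted, shifts run from +6.2 kcal/mol to +8.4 kcal/mol in eight cases of ten, with a median of +7.0 kcal/mol; this step is among those counted and lies inside that span. As to a further step of the class, add 7.0 kcal/mol to the value at B3LYP-D3(BJ)/def2-SVP, and the result estimates that step's reaction energy at B3LYP-D3(BJ)/def2-TZVP, with a margin of 1.4 kcal/mol (how far that span reaches from its median); it is the shift's spread that the margin measures: how near either level comes to the true value is another matter. Worked on this step, -7.5 kcal/mol plus 7.0 kcal/mol makes -0.5 kcal/mol, where B3LYP-D3(BJ)/def2-TZVP gives -1.1 kcal/mol; the two values lie 0.6 kcal/mol apart, inside the margin. For steps of this kind the more reliable ωB97M-V/def2-TZVP puts the reaction energy about 12 kcal/mol lower than B3LYP-D3(BJ)/def2-TZVP does, which would make it about -13 kcal/mol for this step.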